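`FC(F)[C:3]#[N+:8][S-:2].CC/[CH:7]=[CH:9]/C=O>>CC[C@@H:7]1[S:2][N:8]=[C:3](C(F)F)[C@H:9]1C=O`

`[CH:3]#[N+:8][S-:2].CC/[CH:7]=[CH:9]/C=O>>CC[C@H:7]1[S:2][N:8]=[CH:3][C@@H:9]1C=O`

The two reactions shown share their class: either one, taken from left to right as drawn, is a 1,3-dipolar cycloaddition of a nitrile sulfide to an alkene.

The single change between the two structures lies on C3: the difluoromethyl member bears a difluoromethyl group there, the hydrogen member a hydrogen atom. On the left-hand side of each reaction stand two molecules. One is a nitrile sulfide, an open chain of C3, N8 and S2, with a triple bond between C3 and N8, a formal positive charge on N8 and a formal negative charge on S2. The other, the same in both members, is an unsaturated aldehyde: its double bond joins C7, which bears an ethyl group, to C9, which bears the formyl group. On the right-hand side of each reaction stands one neutral molecule, a five-membered ring of S2, N8, C3, C9 and C7. Two bonds are new on this side in both members: C3-C9 and S2-C7. No bond between two atoms is gone entirely. C3-N8 is drawn as a double bond here, and C9-C7 drops to a single bond. The changed group is attached directly to C3, an atom whose bonds change, on each side: on the left-hand side it stands on the triply bonded C3, on the right-hand side on the ring atom C3 between N8 and C9.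

Lower means further towards the negative; at 1.0 kcal/mol or less apart, two reaction energies are too close to call; right-hand side less left-hand side, taken between the separate, relaxed molecules of the two sides: that is either member's reaction energy; the structures of reactants and products were optimised once, at B3LYP-D3(BJ)/def2-SVP, and their harmonic frequencies come from that level too; the reaction energies compared come from the single level B3LYP-D3(BJ)/def2-SVP, for the gas phase; free energy is meant at 298.15 K, with each molecule as an ideal gas at 1 atm; a product that is one molecule has less free motion than the two reactants had, and only the free energy counts that loss of entropy. The difluoromethyl member has a reaction energy of -49.1 kcal/mol in electronic energy, the hydrogen member one of -41.3 kcal/mol; the two differ by 7.8 kcal/mol, with the difluoromethyl member the lower. For the reaction energy in free energy the calculation returns -31.5 kcal/mol for the difluoromethyl member and -25.5 kcal/mol for the hydrogen member: the difluoromethyl member is lower in reaction energy by 6.0 kcal/mol. The difference, the hydrogen member's reaction energy less the difluoromethyl member's, is itself a reaction energy: that of a formal exchange, the hydrogen member's reaction run forwards and the difluoromethyl member's run backwards. On going from electronic energy to free energy the reaction energy of the difluoromethyl member shifts by +17.6 kcal/mol, the one of the hydrogen member by +15.8 kcal/mol; the difference was +7.8 kcal/mol and becomes +6.0 kcal/mol: a change of 1.8 kcal/mol. The count for this class covers 1,131 pairs built from 621 reactions: this change of the kind of energy shifts a reaction energy by 17.4 kcal/mol and the difference within a pair by 0.7 kcal/mol, median sizes; in eight pairs out of ten the difference changes by at most 1.4 kcal/mol; 879 pairs can be ranked in electronic energy, and in free energy the ranking is unchanged in 802, reversed in none and lost, as too close, in 77; that count includes this pair. For one more pair from the class, the difference in electronic energy serves as the estimate in free energy, to within 1.4 kcal/mol eight times out of ten; the ranking is kept in 802 of 879 ranked pairs; the 0.7 kcal/mol of a difference compares with 17.4 kcal/mol for a reaction energy on its own: at least double; whether the harmonic treatment is right in itself, these counts do not say. For this pair the rule is off by 1.8 kcal/mol, a miss outside the 1.4 kcal/mol that covers eight pairs in ten; and the difluoromethyl member keeps the lower reaction energy from electronic energy to free energy.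

How often such an estimate holds was counted on some computed cases of the class; for further cases it may hold less often.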